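`[H]/N=[CH:3]\[CH:8](C)[C:7](N)=[O:1]`

Start with the groups as drawn. C7 is the carbon of a primary amide: it carries an amino group and a double bond to O1. Its neighbour C8 carries a methyl group and one hydrogen. Also on C8 stands C3, which carries one hydrogen and a double bond to a nitrogen. That nitrogen carries a hydrogen of its own, so C3 is the carbon of an imine. Here is the step, with one molecule on each side: `[H]/N=[CH:3]\[CH:8](C)[C:7](N)=[O:1]>>[H]/N=[CH:3]\[O:1]/[C:7](N)=[CH:8]/C`. The steps of its class are taken from two public data sets and computed anew: those in which the same pattern of bonds between the same elements forms, breaks and changes in order.

Which atoms take part? You need four of them: C3, C8, C7 and O1. The nitrogen on C3, the amino group on C7 and the methyl group on C8 keep their places in both drawings, and no hydrogen changes its atom.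

What happens to the bonds? Compare C3 in the two drawings. On the left it is joined to C8, and on the right it is joined to O1. So C3-C8 breaks and C3-O1 forms, and the imine carbon now bears oxygen where it bore carbon. What about the other two bonds of the four-atom set? C7-O1 drops to a single bond, which leaves O1 as a bridge between C3 and C7. C7-C8 rises to a double bond, and that carbon-carbon double bond is new in the product, with the amino group at one end and the methyl group at the other. What shape do the reacting atoms take at the saddle point? They form a ring of four atoms: C3, C8, C7 and O1.

Electronic energies in the gas phase, barriers from the minimum at the reactant end of the path; both levels on geometries from B3LYP-D3(BJ)/def2-SVP. From M06-2X/def2-TZVP to ωB97M-V/def2-TZVP this step's barrier goes from 64.3 kcal/mol to 64.4 kcal/mol: by +0.1 kcal/mol. Over 241 steps of the class, computed alike, that change has a median of -0.4 kcal/mol; its middle eight tenths run from -1.3 kcal/mol to +0.7 kcal/mol: this step lies inside that span. The class's median move, -0.4 kcal/mol, is small: what counts on a next step of this class computed alike is the allowance: the barrier at M06-2X/def2-TZVP with the median added came within 1.1 kcal/mol of the barrier at ωB97M-V/def2-TZVP in eight of ten or more of these steps. On this step itself 64.3 kcal/mol with the median added gives 63.9 kcal/mol, 0.5 kcal/mol from the 64.4 kcal/mol at ωB97M-V/def2-TZVP: within that allowance; with nothing added the two barriers lie 0.1 kcal/mol apart; this step is one of the 241 steps counted.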